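`O=[S@:1](c1ccccc1F)[O:9][CH2:2][CH:8]=[CH2:7]`

In the reactant, sulfur S1 carries an oxo group, a phenyl ring with fluorine at the ortho position, and the singly bonded oxygen O9. O9 in turn carries the allyl chain: the methylene carbon C2 sits on O9, C8 is the central alkene carbon, and C7 is the terminal alkene carbon. The reaction as drawn is `O=[S@:1](c1ccccc1F)[O:9][CH2:2][CH:8]=[CH2:7]>>O=[S@@:1](c1ccccc1F)([CH2:7][CH:8]=[CH2:2])=[O:9]`. As drawn, from left to right, this step is a [2,3] rearrangement of an allyl sulfinate to an allyl sulfone. C7-S1 forms and C2-O9 breaks, while C8-C2 rises to a double bond, C7-C8 drops to a single bond and O9-S1 gains double-bond character. The reacting atoms S1, O9, C2, C8 and C7 form a ring of five atoms at the transition state. In the product, S1 carries two oxygens and holds the allyl chain through C7.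

How high does this saddle point stand, and how much does that height depend on what is counted and from where? The setting, unless another is named: electronic energy, ωB97M-V/def2-TZVP//B3LYP-D3(BJ)/def2-SVP, the gas phase; a barrier is measured from the reactant at its lowest located minimum. The calculation arrives at a barrier of 37.0 kcal/mol above the reactant at its lowest located minimum, in electronic energy at ωB97M-V/def2-TZVP//B3LYP-D3(BJ)/def2-SVP in the gas phase.

Zero-point energy enters next, giving a barrier of 36.0 kcal/mol above the reactant at its lowest located minimum, in electronic energy with zero-point energy at ωB97M-V/def2-TZVP//B3LYP-D3(BJ)/def2-SVP in the gas phase. The enthalpy of activation is the enthalpy difference between the transition state and the reactant at constant pressure, with zero-point and thermal energy included. This step has a barrier of 35.7 kcal/mol above the reactant at its lowest located minimum, in enthalpy at ωB97M-V/def2-TZVP//B3LYP-D3(BJ)/def2-SVP in the gas phase. In the underlying geometry method, going from electronic energy to enthalpy at B3LYP-D3(BJ)/def2-SVP in the gas phase lowers the barrier, counted from the reactant at its lowest located minimum, by 1.3 kcal/mol.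

Free energy comes next, and the harmonic treatment places the step at a barrier of 36.7 kcal/mol above the reactant at its lowest located minimum, in free energy (harmonic, 1 atm) at ωB97M-V/def2-TZVP//B3LYP-D3(BJ)/def2-SVP in the gas phase. Going from electronic energy to free energy (harmonic, 1 atm) at B3LYP-D3(BJ)/def2-SVP in the gas phase moves the barrier, counted from the reactant at its lowest located minimum, by 0.3 kcal/mol, which counts as about the same. Treating the low modes after Grimme gives a barrier of 36.4 kcal/mol above the reactant at its lowest located minimum, in free energy (low modes after Grimme, 1 atm) at ωB97M-V/def2-TZVP//B3LYP-D3(BJ)/def2-SVP in the gas phase. Going from electronic energy to free energy (low modes after Grimme, 1 atm) at B3LYP-D3(BJ)/def2-SVP in the gas phase moves the barrier, counted from the reactant at its lowest located minimum, by 0.6 kcal/mol, which counts as about the same. The standard state comes last, and the two remaining free energies are a barrier of 36.7 kcal/mol above the reactant at its lowest located minimum, in free energy (harmonic, 1 M) at ωB97M-V/def2-TZVP//B3LYP-D3(BJ)/def2-SVP in the gas phase and a barrier of 36.4 kcal/mol above the reactant at its lowest located minimum, in free energy (low modes after Grimme, 1 M) at ωB97M-V/def2-TZVP//B3LYP-D3(BJ)/def2-SVP in the gas phase.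

Where does the count start? Every figure so far starts from the reactant at its lowest located minimum. The path of this step begins at a minimum of its own, and from that point the step has a barrier of 34.7 kcal/mol above the minimum at the reactant end of the path, in electronic energy at ωB97M-V/def2-TZVP//B3LYP-D3(BJ)/def2-SVP in the gas phase.

Where does the step lead? The step shows a reaction energy between the minima at the two ends of the path, in electronic energy at B3LYP-D3(BJ)/def2-SVP in the gas phase that comes to 3.5 kcal/mol. It also shows a reaction energy between the minima at the two ends of the path, in electronic energy at ωB97M-V/def2-TZVP//B3LYP-D3(BJ)/def2-SVP in the gas phase that comes to -10.5 kcal/mol.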